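The ring in which the bonds change can be traced on the reaction as drawn, `CC(C)O[C:7](=[CH2:9])[CH2:3][O:6][C:8](C(F)(F)F)=[NH:4]>>CC(C)O[C:7]([CH2:9][NH:4][C:8](C(F)(F)F)=[O:6])=[CH2:3]`: at the saddle point the reacting atoms N4, C8, O6, C3, C7 and C9 form a ring of six atoms, a chair. What has to be read off the structures, ahead of any energy? Which bonds change. N4-C9 forms. O6-C3 breaks. Around the ring, C8-O6 rises to a double bond and N4-C8 drops to a single bond. C3-C7 rises to a double bond and C7-C9 drops to a single bond. The trifluoromethyl group stays on C8 and the isopropoxy group stays on C7. C9 is a methylene end in the reactant, and C3 is one in the product. As drawn, from left to right, this step is a [3,3]-sigmatropic rearrangement of an allylic imidate to an amide (the Overman type).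

A careful reader next asks where any energy for this step comes from. The saddle point and the minima on both sides were optimised at B3LYP-D3(BJ)/def2-SVP, and each further level is a single point on those geometries. What is still open? Does the barrier keep its value from level to level? Which way does each change of level take it, and by how much? Unless something else is named, barriers are counted from the reactant at its lowest located minimum and given in electronic energy, in the gas phase, at B3LYP-D3(BJ)/def2-SVP.

What does another basis set do, with the dispersion term left off? In electronic energy in the gas phase, the change from B3LYP-D3(BJ)/def2-SVP to B3LYP/6-31G(d)//B3LYP-D3(BJ)/def2-SVP moves the barrier, counted from the reactant at its lowest located minimum, by 0.4 kcal/mol: the two values count as about the same. And on that basis set with the dispersion term in place? In electronic energy in the gas phase, the change from B3LYP-D3(BJ)/def2-SVP to B3LYP-D3(BJ)/6-31G(d)//B3LYP-D3(BJ)/def2-SVP lowers the barrier, counted from the reactant at its lowest located minimum, by 1.5 kcal/mol. What of another functional on another basis set? In electronic energy in the gas phase, the change from B3LYP-D3(BJ)/def2-SVP to PBE0-D3(BJ)/def2-TZVP//B3LYP-D3(BJ)/def2-SVP raises the barrier, counted from the reactant at its lowest located minimum, by 2.3 kcal/mol. And a further functional on the original basis set? In electronic energy in the gas phase, the change from B3LYP-D3(BJ)/def2-SVP to ωB97X-D/def2-SVP//B3LYP-D3(BJ)/def2-SVP raises the barrier, counted from the reactant at its lowest located minimum, by 7.6 kcal/mol.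

Shifts alone leave one thing unknown: the height itself. What height does each level assign to this one saddle point? With the saddle point and the minima on both sides kept as optimised at B3LYP-D3(BJ)/def2-SVP, the barrier in electronic energy above the reactant at its lowest located minimum in the gas phase comes to 34.7 kcal/mol at B3LYP-D3(BJ)/def2-SVP, 35.1 kcal/mol at B3LYP/6-31G(d), 33.2 kcal/mol at B3LYP-D3(BJ)/6-31G(d), 37.0 kcal/mol at PBE0-D3(BJ)/def2-TZVP and 42.3 kcal/mol at ωB97X-D/def2-SVP.

The energy between the two ends of the step is a separate number, and it deserves the same scrutiny. How does it read at each level, taken in the same order as the barriers? The calculation has a reaction energy that comes to -20.7 kcal/mol in electronic energy between the reactant and the product, each at its lowest located minimum at B3LYP-D3(BJ)/def2-SVP in the gas phase. Next stands a reaction energy that comes to -20.7 kcal/mol in electronic energy between the reactant and the product, each at its lowest located minimum at B3LYP/6-31G(d)//B3LYP-D3(BJ)/def2-SVP in the gas phase. Then comes a reaction energy that comes to -19.3 kcal/mol in electronic energy between the reactant and the product, each at its lowest located minimum at B3LYP-D3(BJ)/6-31G(d)//B3LYP-D3(BJ)/def2-SVP in the gas phase. The fourth entry is a reaction energy that comes to -21.2 kcal/mol in electronic energy between the reactant and the product, each at its lowest located minimum at PBE0-D3(BJ)/def2-TZVP//B3LYP-D3(BJ)/def2-SVP in the gas phase. The remaining one is a reaction energy that comes to -22.0 kcal/mol in electronic energy between the reactant and the product, each at its lowest located minimum at ωB97X-D/def2-SVP//B3LYP-D3(BJ)/def2-SVP in the gas phase.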